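`COc1ccc([C:2]#[N+:4][CH2-:9])cc1.FC(F)(F)[C:7]#[CH:3]`

On the ylide side a para-methoxyphenyl ring sits on C2 and a bare methylene end is C9, and on the alkyne side a trifluoromethyl group sits on C7 and one hydrogen on C3: `COc1ccc([C:2]#[N+:4][CH2-:9])cc1.FC(F)(F)[C:7]#[CH:3]>>COc1ccc([C:2]2=[N:4][CH2:9][CH:3]=[C:7]2C(F)(F)F)cc1`. As drawn, from left to right, this step is a 1,3-dipolar cycloaddition of a nitrile ylide to an alkyne.

Now the molecules, one at a time. The left-hand one, `[CH2-:9][N+:4]#[C:2]c1ccc(OC)cc1`, is the nitrile ylide: a chain C2, N4, C9, with a triple bond from C2 to N4, a formal plus charge on N4 and a formal minus charge on C9. Its partner, `[CH:3]#[C:7]C(F)(F)F`, is a terminal alkyne, with a triple bond between C7 and C3. The right-hand side is one neutral molecule, `COc1ccc(C2=NCC=C2C(F)(F)F)cc1`, built on a five-membered ring of four carbons and one nitrogen.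

Two bonds are new on the product side. C2-C7 forms between the aryl-bearing end of the ylide and the alkyne carbon with the trifluoromethyl group. C9-C3 forms between the methylene end and the alkyne carbon with the hydrogen. No bond between two atoms is lost as drawn, and both charges are gone. The two triple bonds are drawn as double bonds on the product side: C7-C3 as the ring's carbon-carbon double bond, and the carbon-nitrogen triple bond of the ylide as the ring's carbon-nitrogen double bond. Note for later: in the ring, the aryl group on C2 and the trifluoromethyl group on C7 sit on neighbouring atoms, and C9 is a methylene between N4 and C3.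

Each reaction energy is taken between the separate, relaxed molecules of the two sides; the comparison is of electronic energies in the gas phase; both levels are run on one set of geometries, from B3LYP-D3(BJ)/def2-SVP. This step's reaction energy is -96.6 kcal/mol at M06-2X/def2-TZVP and -100.9 kcal/mol at ωB97M-V/def2-TZVP: a shift of -4.3 kcal/mol. Within the class, over 296 counted steps, shifts run from -5.7 kcal/mol to -4.2 kcal/mol in eight cases of ten, with a median of -4.8 kcal/mol; this step is among those counted and lies inside that span. As to a further step of the class, the class's rule gives that step's reaction energy at ωB97M-V/def2-TZVP as the one at M06-2X/def2-TZVP less 4.8 kcal/mol, give or take 0.9 kcal/mol (how far that span reaches from its median); it is the shift's spread that the margin measures: how near either level comes to the true value is another matter. This step by the rule: -96.6 kcal/mol less 4.8 kcal/mol comes to -101.4 kcal/mol; the calculation at ωB97M-V/def2-TZVP has -100.9 kcal/mol; the difference, 0.5 kcal/mol, is inside the margin.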